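Question: how high is the barrier of the step `C[C:3]1([O:6][C:5](=O)O)C[O:2]1>>C[C:3](C[O:2][C:5](=O)O)=[O:6]`, and what does the choice of level do to that number?

Three bonds are made or broken. C5-O2 forms. C5-O6 breaks. C3-O2 breaks. C3-O6, drawn single in the reactant, rises to a double bond in the product. Read from the structures, the reactant `C[C:3]1([O:6][C:5](=O)O)C[O:2]1` carries on C3 a methyl group, the oxygen O6 of the carbonic acid monoester group, and the two remaining members of a three-membered ring, O2 and a methylene carbon. In the product `C[C:3](=[O:6])C[O:2][C:5](=O)O` that ring is gone. O2 is still bonded to the methylene carbon and now holds C5, while O6 has stayed on C3 as the oxygen of a ketone. The acyl carbon C5 thus passes from O6 to O2, and C3 gives up O2 while keeping O6. At the saddle point the reacting atoms C3, O6, C5 and O2 form a ring of four atoms.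

The saddle point and the minima on both sides of it were optimised at B3LYP-D3(BJ)/def2-SVP; the other two levels enter as single points on those geometries. Two things are open. By how much does the barrier differ when the energy is taken at another level? And how high is it at each level?

The convention comes before any energy: what follows is electronic energy at B3LYP-D3(BJ)/def2-SVP in the gas phase wherever nothing else is named, with each barrier counted from the minimum at the reactant end of the path.

The shifts are taken in the order of the levels. For the acyl transfer, going from B3LYP-D3(BJ)/def2-SVP to M06-2X/def2-TZVP//B3LYP-D3(BJ)/def2-SVP, in electronic energy in the gas phase, raises the barrier, counted from the minimum at the reactant end of the path, by 7.6 kcal/mol. For the same saddle point, going from B3LYP-D3(BJ)/def2-SVP to ωB97M-V/def2-TZVP//B3LYP-D3(BJ)/def2-SVP, in electronic energy in the gas phase, raises the barrier, counted from the minimum at the reactant end of the path, by 2.0 kcal/mol.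

Now the barriers themselves: on the geometries optimised at B3LYP-D3(BJ)/def2-SVP, the saddle point's and those of the minima on both sides, the barrier in electronic energy above the minimum at the reactant end of the path in the gas phase comes to 40.1 kcal/mol at B3LYP-D3(BJ)/def2-SVP, 47.6 kcal/mol at M06-2X/def2-TZVP and 42.1 kcal/mol at ωB97M-V/def2-TZVP.

There remains the energy between the two ends of the path. At the geometry's own level the calculation finds a reaction energy in electronic energy between the minima at the two ends of the path at B3LYP-D3(BJ)/def2-SVP in the gas phase that comes to -25.0 kcal/mol. The next level yields a reaction energy in electronic energy between the minima at the two ends of the path at M06-2X/def2-TZVP//B3LYP-D3(BJ)/def2-SVP in the gas phase that comes to -20.9 kcal/mol. The third level yields a reaction energy in electronic energy between the minima at the two ends of the path at ωB97M-V/def2-TZVP//B3LYP-D3(BJ)/def2-SVP in the gas phase that comes to -22.9 kcal/mol.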